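Note to self: start from the drawing, `Fc1cccc([C@@H:8]2[CH:6]=[C:5](C(F)(F)F)[O:7]2)c1>>Fc1cccc(/[CH:8]=[CH:6]/[C:5](C(F)(F)F)=[O:7])c1`. On the left is a four-membered ring made of O7, C5, C6 and C8. C8 carries the meta-fluorophenyl group and one hydrogen, and it is drawn as a stereocentre. C5 carries the trifluoromethyl group. C6 sits between them and bears one hydrogen. O7 bridges C5 and C8, and C5-C6 is the double bond of the ring.

On the right the ring is gone. O7-C8 breaks. O7-C5 rises to a double bond. C5 is now the carbonyl carbon of a ketone, with the trifluoromethyl group still on it. C5-C6 drops to a single bond. C6-C8 rises to a double bond, drawn trans, and the aryl group stays on C8. The stereocentre of the left side has no counterpart on the right. C8 now belongs to that double bond.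

The step drawn here, read from left to right, is a four-electron ring opening of a 2H-oxete.

So what is open? How high is the saddle point between these two structures? How much does that figure move when the geometries stay put and the energies come from other levels? And where does the step end? One saddle point can be quoted as several different numbers, all correct. The convention goes down here.

Unless something else is named, an energy here is an electronic energy at ωB97M-V/def2-TZVP on geometries from B3LYP-D3(BJ)/def2-SVP in the gas phase, and a barrier is counted from the reactant at its lowest located minimum.

On that footing, the ring opening has a 20.0 kcal/mol barrier in electronic energy above the reactant at its lowest located minimum at ωB97M-V/def2-TZVP//B3LYP-D3(BJ)/def2-SVP in the gas phase.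

Now the other levels, side by side. With the saddle point and the minima on both sides kept as optimised at B3LYP-D3(BJ)/def2-SVP, the barrier in electronic energy above the reactant at its lowest located minimum in the gas phase comes to 15.8 kcal/mol at B3LYP-D3(BJ)/def2-SVP, 22.3 kcal/mol at M06-2X/def2-TZVP, 19.8 kcal/mol at PBE0-D3(BJ)/def2-SVP, 19.6 kcal/mol at ωB97X-D/def2-TZVP and 20.0 kcal/mol at ωB97M-V/def2-TZVP.

Each of these also deserves a line of its own against the level that produced the geometries. Taking the shifts one by one, set against B3LYP-D3(BJ)/def2-SVP, PBE0-D3(BJ)/def2-SVP//B3LYP-D3(BJ)/def2-SVP raises the barrier, counted from the reactant at its lowest located minimum, by 4.0 kcal/mol, both in electronic energy in the gas phase. Next in these notes, set against B3LYP-D3(BJ)/def2-SVP, ωB97X-D/def2-TZVP//B3LYP-D3(BJ)/def2-SVP raises the barrier, counted from the reactant at its lowest located minimum, by 3.8 kcal/mol, both in electronic energy in the gas phase. And for the remaining one, set against B3LYP-D3(BJ)/def2-SVP, M06-2X/def2-TZVP//B3LYP-D3(BJ)/def2-SVP raises the barrier, counted from the reactant at its lowest located minimum, by 6.5 kcal/mol, both in electronic energy in the gas phase.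

That leaves the open chain on the right, the ketone, and where the step lands.

The path has a reaction energy of -33.0 kcal/mol in electronic energy between the minima at the two ends of the path at B3LYP-D3(BJ)/def2-SVP in the gas phase.

The same path has a reaction energy of -27.3 kcal/mol in electronic energy between the minima at the two ends of the path at ωB97M-V/def2-TZVP//B3LYP-D3(BJ)/def2-SVP in the gas phase.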